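Which bonds are new and which are gone between the two sides of the step `c1cc[c:1]([O:4]/[CH:7]=[N:8]/c2ccco2)cc1>>c1cc[c:1]([N:8](c2ccco2)[CH:7]=[O:4])cc1`, and what sits at the reacting atoms? The step drawn here, read from left to right, is a Chapman rearrangement. The reactant `[CH:7](=[N:8]\c1ccco1)/[O:4][c:1]1ccccc1` is an imidate with a benzene ring at one end and a furan ring at the other. C1, a carbon of the benzene ring, carries O4. O4 is singly bonded to C7, which bears one hydrogen and is double-bonded to N8. N8 carries the furan ring through the ring carbon next to the furan oxygen. The product `[O:4]=[CH:7][N:8]([c:1]1ccccc1)c1ccco1` is a formamide whose nitrogen, N8, bears both rings. Each side of the step is a single molecule. On the product side C1-N8 is the new bond, and C1-O4 is lost. O4-C7 rises to a double bond, and C7-N8 drops to a single bond. O4 is now the carbonyl oxygen of the formyl group, with C7 as its carbon, and N8 has three bonds to carbon: to C1, to C7 and to the furan ring. The geometries, the harmonic frequencies and the energies all come from one level, B3LYP-D3(BJ)/def2-SVP in the gas phase; both reaction energies are taken between the reactant and the product, each at its lowest located minimum, the reactant side's energy being taken off the product side's; throughout this class one molecule becomes another; 298.15 K, every species an ideal gas at 1 atm. This step's reaction energy is -14.2 kcal/mol in electronic energy and -13.2 kcal/mol in free energy: a correction of +1.0 kcal/mol. By itself the entropy term is +0.7 kcal/mol: no molecule is gained or lost, so little free motion is traded for vibration or back; the remaining +0.3 kcal/mol of the correction comes from zero-point energy and thermal enthalpy. For the 14,077 computed steps of whatever class in which one molecule becomes another, the largest with 26 non-hydrogen atoms, the corrections centre on a median of 0.0 kcal/mol, with four in five between -1.7 kcal/mol and +2.8 kcal/mol; without a class to go by, the estimate is the electronic reaction energy itself, give or take 2.8 kcal/mol. The 151 steps counted for this class have their median correction at +1.0 kcal/mol, and four in five of the corrections lie between +0.4 kcal/mol and +1.9 kcal/mol; this step's own correction lies inside that range. Knowing the class sharpens the estimate: add 1.0 kcal/mol to the electronic reaction energy of a further step to reach the one in free energy, margin 0.9 kcal/mol, that range's farthest reach from its median; the two margins come from how far the corrections scatter; the error of the level itself is in neither. This step by the coarser rule: -14.2 kcal/mol unchanged, against -13.2 kcal/mol from the calculation, a gap of 1.0 kcal/mol, inside that rule's margin of 2.8 kcal/mol. The class's rule on this step: -14.2 kcal/mol plus 1.0 kcal/mol gives -13.2 kcal/mol, which is the computed value to the tenth; of the two the class's rule lands nearer.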